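Two bonds must form between `[CH:1]#[N+:2][NH-:9]` and `CCC/[CH:4]=[CH:3]\C`: one from C1 to an alkene carbon, and one from N9 to the other alkene carbon. None is drawn as breaking outright, and no hydrogen moves in the drawing. What gives way is multiple-bond character: C3-C4 drops to a single bond, and C1-N2 is drawn triple in the reactant and double in the product. The two alkene carbons differ in one respect that can be read straight off the structure: C3 carries the methyl group and C4 carries the propyl chain. That leaves two pairings to keep apart.

On path 2, `[CH:1]#[N+:2][NH-:9].CCC/[CH:4]=[CH:3]\C>>CCC[C@@H:4]1[CH:1]=[N:2][NH:9][C@@H:3]1C`, C1-C4 forms and N9-C3 forms. The carbon with the propyl chain ends up bonded to C1, and the carbon with the methyl group ends up bonded to N9. On path 1, `[CH:1]#[N+:2][NH-:9].CCC/[CH:4]=[CH:3]\C>>CCC[C@H:4]1[NH:9][N:2]=[CH:1][C@H:3]1C`, C1-C3 forms and N9-C4 forms, and the two carbons have traded partners. Each product is a ring of five atoms holding C1, N2, N9, C3 and C4, and the methyl group and the propyl chain have swapped places around that ring.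

The drawings show atoms and connections, and they give no distance and no height. Any talk of progress along a bond needs a measure, and here bond orders are Wiberg bond orders in the IAO basis, at B3LYP-D3(BJ)/def2-SVP. With that in hand, the open questions can be put. How long are the forming bonds at each saddle point? Where along each path does the saddle point lie? How high does each one stand above the shared starting molecules? Can the two paths be told apart at all, and in what respect?

Geometry comes first, as it needs no energy. At both saddle points the reacting atoms form a ring of five atoms. On path 2 the optimised structure has 2.28 Å for C1-C4 and 2.45 Å for N9-C3 at the transition state of path 2. Path 1, with its other pairing, shows 2.27 Å for C1-C3 and 2.48 Å for N9-C4 at the transition state of path 1. Two lengths per path still leave the position of each saddle point open. Are these structures close to the reactants or close to the product? In the calculation, the transition state is early in both paths.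

A height needs a stated basis, and for everything from here on the level is ωB97M-V/def2-TZVP//B3LYP-D3(BJ)/def2-SVP in the gas phase, the energies are given in electronic energy and a barrier is counted from the separated molecules, unless something else is named. Both paths start from the same two molecules and share one zero. How high, then, is each saddle point? On that question, the barrier in electronic energy above the separated molecules at ωB97M-V/def2-TZVP//B3LYP-D3(BJ)/def2-SVP in the gas phase on path 1, 9.2 kcal/mol, and that on path 2, 9.5 kcal/mol, are about the same. Is a gap of that size enough to separate the two? The barrier in electronic energy above the separated molecules at ωB97M-V/def2-TZVP//B3LYP-D3(BJ)/def2-SVP in the gas phase of path 2 and that of path 1 lie 0.3 kcal/mol apart, which counts as about the same, and path 1 and path 2 lie too close to name a winner.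

The sceptic still has other places to look. What about the two products? The reaction energy in electronic energy between the separate, relaxed molecules of the two sides at ωB97M-V/def2-TZVP//B3LYP-D3(BJ)/def2-SVP in the gas phase on path 1, -68.2 kcal/mol, and that on path 2, -68.1 kcal/mol, are about the same.

What about the saddle points themselves, in the share of bond change already made and in how evenly it falls on the two new bonds? The two paths are about the same in the mean share of their change in bond order that the two forming bonds have made and the synchronicity, all at the transition state. The difference that stands plainly in the structures is the pairing: C1-C4 and N9-C3 belong to path 2, C1-C3 and N9-C4 to path 1.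

One check remains. What does the level used for the geometry give for the same pair of barriers? The barrier in electronic energy above the separated molecules at B3LYP-D3(BJ)/def2-SVP in the gas phase on path 1, 6.1 kcal/mol, and that on path 2, 6.4 kcal/mol, are about the same.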